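`COC[C:4](=[O:5])[CH2:1][SiH3:8]`

A: The silyl group sits on C1. C1 is joined to the carbonyl carbon C4, and C4 also bears the methoxymethyl group, with O5 as the carbonyl oxygen. Drawn out, the step is `COC[C:4](=[O:5])[CH2:1][SiH3:8]>>COC[C:4]([O:5][SiH3:8])=[CH2:1]`.

B: Which bonds change?

A: Si8-O5 forms and Si8-C1 breaks. C1-C4 rises to a double bond and C4-O5 drops to a single bond. The step drawn here, read from left to right, is a 1,3-shift of a silyl group from carbon to oxygen.

B: What would one expect for the climb, from the structures alone?

A: The forecaster pictured a cyclic transition state with silicon bound to both C1 and O5. Silicon should tolerate that expanded coordination, which should keep the barrier from being prohibitive. The forecaster reasoned that the ring would cost energy, and it expected Si8-C1 to be largely broken and the carbonyl pi bond disrupted on the way.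

B: And the end of the step?

A: The forecaster argued that the silicon-oxygen bond would be much stronger than the silicon-carbon bond. It thought the carbonyl pi bond would be stronger than the alkene pi bond, at a cost in energy. It expected the gain at silicon to outweigh that cost and to leave the product clearly below the reactant.

B: Where do we count from?

A: What follows is electronic energy at ωB97M-V/def2-TZVP on geometries from B3LYP-D3(BJ)/def2-SVP in the gas phase, with each barrier counted from the reactant at its lowest located minimum, wherever nothing else is named.

B: How high is the saddle point?

A: The calculation finds a 28.9 kcal/mol barrier above the reactant at its lowest located minimum, in electronic energy at ωB97M-V/def2-TZVP//B3LYP-D3(BJ)/def2-SVP in the gas phase. The blind forecast of 35.0 kcal/mol for the barrier in electronic energy above the reactant at its lowest located minimum at ωB97M-V/def2-TZVP//B3LYP-D3(BJ)/def2-SVP in the gas phase lies 6.1 kcal/mol over the calculated value.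

B: What do other levels give on the same geometries?

A: Keeping the structures of the saddle point and of the minima on both sides as B3LYP-D3(BJ)/def2-SVP gave them, the barrier in electronic energy above the reactant at its lowest located minimum in the gas phase is 32.7 kcal/mol at B3LYP-D3(BJ)/def2-SVP, 31.6 kcal/mol at B3LYP/6-31G(d), 29.5 kcal/mol at M06-2X/def2-TZVP, 33.6 kcal/mol at ωB97X-D/def2-SVP and 28.9 kcal/mol at ωB97M-V/def2-TZVP.

B: And against the geometry's own level?

A: From B3LYP-D3(BJ)/def2-SVP to B3LYP/6-31G(d)//B3LYP-D3(BJ)/def2-SVP the barrier, counted from the reactant at its lowest located minimum, falls by 1.1 kcal/mol; both barriers are in electronic energy in the gas phase. From B3LYP-D3(BJ)/def2-SVP to M06-2X/def2-TZVP//B3LYP-D3(BJ)/def2-SVP the barrier, counted from the reactant at its lowest located minimum, falls by 3.2 kcal/mol; both barriers are in electronic energy in the gas phase. From B3LYP-D3(BJ)/def2-SVP to ωB97X-D/def2-SVP//B3LYP-D3(BJ)/def2-SVP the barrier, counted from the reactant at its lowest located minimum, moves by 0.9 kcal/mol: the two values count as about the same; both barriers are in electronic energy in the gas phase.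

B: What does a continuum medium do to the barrier?

A: For acetonitrile, at B3LYP-D3(BJ)/def2-SVP, in electronic energy, a conductor-like polarizable continuum model of acetonitrile in place of the gas phase moves the barrier, counted from the reactant at its lowest located minimum, by 0.0 kcal/mol: the two values count as about the same, and at B3LYP-D3(BJ)/def2-SVP, in electronic energy, the SMD (solvation model based on density) continuum model of acetonitrile in place of the gas phase moves the barrier, counted from the reactant at its lowest located minimum, by 0.2 kcal/mol: the two values count as about the same.

B: Toluene?

A: There, at B3LYP-D3(BJ)/def2-SVP, in electronic energy, a conductor-like polarizable continuum model of toluene in place of the gas phase moves the barrier, counted from the reactant at its lowest located minimum, by 0.0 kcal/mol: the two values count as about the same, and at B3LYP-D3(BJ)/def2-SVP, in electronic energy, the SMD (solvation model based on density) continuum model of toluene in place of the gas phase moves the barrier, counted from the reactant at its lowest located minimum, by 0.3 kcal/mol: the two values count as about the same.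

B: Where does the step lead?

A: The step has a reaction energy that comes to -6.2 kcal/mol between the minima at the two ends of the path, in electronic energy at B3LYP-D3(BJ)/def2-SVP in the gas phase. The same step shows a reaction energy that comes to -8.8 kcal/mol between the minima at the two ends of the path, in electronic energy at ωB97M-V/def2-TZVP//B3LYP-D3(BJ)/def2-SVP in the gas phase. The calculation also gives a reaction energy that comes to -8.4 kcal/mol between the reactant and the product, each at its lowest located minimum, in electronic energy at ωB97M-V/def2-TZVP//B3LYP-D3(BJ)/def2-SVP in the gas phase. The blind forecast of -15.0 kcal/mol for the reaction energy in electronic energy between the reactant and the product, each at its lowest located minimum at ωB97M-V/def2-TZVP//B3LYP-D3(BJ)/def2-SVP in the gas phase lies 6.6 kcal/mol under the calculated value.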